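Trust the drawing and nothing else at the outset: `C[C:9]#[N+:3][N-:7][C:8](c1ccc(F)cc1)=[C:5](C)[CH3:2]>>C/[CH:9]=[N:3]/[N:7]=[C:8](/c1ccc(F)cc1)[C:5](C)=[CH2:2]`. On the left, C9 carries a methyl group and a triple bond to N3. N3 bears the formal positive charge and its neighbour N7 the formal negative one. N7 is joined to C8, and C8 bears the fluorinated phenyl ring and a double bond to C5. C5 carries two methyl groups; the carbon of one of them is C2, and C2 bears H2, the hydrogen at issue. The chain from C2 runs through C5, C8, N7 and N3 to C9. On the right, C9 bears the methyl group and the former H2, C2 is a methylene end, and the formal charges are gone.

The step drawn here, read from left to right, is a [1,6] shift of hydrogen from a methyl group, cis to the dipole on the far carbon of the vinyl group, to the nitrile carbon of an N-vinyl nitrile imine, giving an azine. This shift is one of two rival steps of this nitrile imine, and this calculation does not show it to beat the other, ring closure to a 4H-pyrazole.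

One bond forms and one breaks: H2-C9 forms and H2-C2 breaks. Along the chain, C2-C5 rises to a double bond, C8-N7 rises to a double bond, and C5-C8 drops to a single bond. N3-C9 is drawn triple on the left and double on the right. The drawing says which atoms change partners and gives no energy at all, so terms come next.

For every number below, unless something else is named, barriers are counted from the minimum at the reactant end of the path and given in electronic energy, in the gas phase, at B3LYP-D3(BJ)/def2-SVP. The bond orders are of Wiberg's kind, in the IAO basis and the charges are IAO charges.

Where does H2 stand, measured against C2 and C9? 6% of the way along the stretch of the path in which the bonds change, the electronic energy at B3LYP-D3(BJ)/def2-SVP in the gas phase lies 8.9 kcal/mol above the minimum at the reactant end of the path; H2-C9 measures 1.96 Å (bond order 0.06), H2-C2 measures 1.12 Å (0.88).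

Where on the path does the transition state lie? The transition state lies at 50% of the stretch of the path in which the bonds change.

How high is that saddle point? The calculation finds an 18.0 kcal/mol barrier above the minimum at the reactant end of the path, in electronic energy at B3LYP-D3(BJ)/def2-SVP in the gas phase. A second level of theory gives a 21.4 kcal/mol barrier above the minimum at the reactant end of the path, in electronic energy at ωB97M-V/def2-TZVP//B3LYP-D3(BJ)/def2-SVP in the gas phase.

How far have the bond changes come at that saddle point? Judged by how far the bond changes have come at the transition state, 44% on average (under 40% early, over 60% late), the transition state is central; the per cent of the stretch says where it lies on the way, which is another measure. The path runs in one stage.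

Look again at C2 and C9: which of these two carbons carries H2 now? 97% of the way along the stretch of the path in which the bonds change, the electronic energy at B3LYP-D3(BJ)/def2-SVP in the gas phase lies 1.2 kcal/mol above the minimum at the reactant end of the path; H2-C9 measures 1.10 Å (bond order 0.87), H2-C2 measures 2.00 Å (0.04).

At 97% of that stretch the path is not yet at its end: the energy there lies 26.8 kcal/mol above the minimum at the product end of the path. The step comes out with a reaction energy of -25.6 kcal/mol between the minima at the two ends of the path, in electronic energy at B3LYP-D3(BJ)/def2-SVP in the gas phase.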